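`O=[N+]([O-])c1cc[c:1]([S@@+:9]([CH2-:4])[CH2:5][CH3:8])cc1`

Question: which of the bonds H8-C4, H8-C8 and C5-S9 are made, which are broken, and what stands at the reacting atoms in `O=[N+]([O-])c1cc[c:1]([S@@+:9]([CH2-:4])[CH2:5][CH3:8])cc1>>O=[N+]([O-])c1cc[c:1]([S:9][CH3:4])cc1.[CH2:5]=[CH2:8]`?

The step drawn here, read from left to right, is an alpha',beta elimination of a free sulfonium ylide over five centres, the ylide carbon taking the beta hydrogen, giving an alkene and a sulfide.

Answer: H8-C4 is the new bond on the product side, while H8-C8 and C5-S9 are gone. The reactant is `[CH2-:4][S@@+:9]([CH2:5][CH3:8])[c:1]1ccc([N+](=O)[O-])cc1`. In it, S9 bears a positive formal charge and C4, a methylene carbon, bears a negative one. S9 carries three carbons: C4, C5 of an ethyl group, and C1 of a benzene ring with a nitro group para to C1. The configuration at S9 is drawn as a defined one. C5 is the methylene end of the ethyl group and C8 is its methyl end, with three hydrogens, H8 among them. Two molecules stand on the product side. The sulfide `[CH3:4][S:9][c:1]1ccc([N+](=O)[O-])cc1` has a neutral S9 bonded to two carbons, C1 and C4, and C4 is now an uncharged methyl carbon with the former H8 as its third hydrogen. The other product, `[CH2:5]=[CH2:8]`, is ethene, built from C5 and C8 with two hydrogens on each. C8-C5 rises to a double bond.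

Electronic energies in the gas phase are used throughout; only the level of the energy changes: the geometries are those of B3LYP-D3(BJ)/def2-SVP; reaction energies are differences between the separate, relaxed molecules of the two sides. At B3LYP-D3(BJ)/def2-SVP this step's reaction energy is -31.4 kcal/mol; at ωB97M-V/def2-TZVP it is -27.9 kcal/mol, a shift of +3.5 kcal/mol. In this class, with 50 steps counted, the shift has a median of +3.0 kcal/mol, eight of ten from +0.4 kcal/mol to +4.4 kcal/mol; this step is among those counted and lies inside that span. As to a further step of the class, the class's rule gives its reaction energy at ωB97M-V/def2-TZVP as the one at B3LYP-D3(BJ)/def2-SVP plus 3.0 kcal/mol; the margin is 2.6 kcal/mol, that span's farthest reach from its median; the margin tells how well the one level can stand in for the other in this class, not how accurate either is. This step by the rule: -31.4 kcal/mol plus 3.0 kcal/mol comes to -28.4 kcal/mol, where ωB97M-V/def2-TZVP gives -27.9 kcal/mol, a gap of 0.5 kcal/mol, inside the margin.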